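What has to happen in `COC(=O)[C:4]1=[C:6](Br)[C@@H:1]2CC[C@H:7]1[C:9]2=[O:3]>>COC(=O)[C:4]1=[CH:7]CC[CH:1]=[C:6]1Br.[C-:9]#[O+:3]`, and how high is the barrier?

Two bonds have to break, C1-C9 and C7-C9, and no new bond forms between atoms that were apart: every other change is a change of bond order among atoms already joined. Start with C9. In the reactant it carries a double bond to O3 and single bonds to C1 and C7, and those are all its bonds. Take away C1-C9 and C7-C9, and C9 keeps O3 alone and departs as carbon monoxide. C9-O3 becomes the triple bond drawn in that product, with a formal negative charge on C9 and a formal positive charge on O3.

Now the rest of the skeleton. C1 and C7 are the bridgeheads of a bicyclic ketone, and three bridges join them: C9 by itself, a pair of methylene carbons, and the pair C6 and C4, which share the double bond of the reactant. C6 bears the bromine and C4 bears the methyl ester group. With the C9 bridge gone, what stays is a ring of six carbons: C1, C6, C4, C7 and the two methylene carbons.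

Breaking C1-C9 and C7-C9 leaves C1 and C7 each with one bond open. At C1 it goes to C1-C6, which rises to a double bond. At C7 it goes to C4-C7, which rises to a double bond as well. C6-C4, the double bond of the reactant, drops to a single bond. The ring thus comes out as a cyclohexadiene, its two double bonds joined through C6-C4, with the bromine and the ester group still on C6 and C4. One molecule has become two.

That is the whole change of bonds, and the remaining question is the height of the barrier.

No structure was relaxed in a solvent: each number there rests on single points at the gas-phase geometries and is set against the gas phase; energies are electronic, at B3LYP-D3(BJ)/def2-SVP, the barrier counted from the minimum at the reactant end of the path; 0.5 kcal/mol or less counts as about the same. The calculation gives the step a barrier of 35.4 kcal/mol in the gas phase. For acetonitrile, the conductor-like model raises the barrier by 1.0 kcal/mol; SMD raises it by 2.1 kcal/mol. For toluene, the conductor-like model raises the barrier by 0.6 kcal/mol; SMD raises it by 1.8 kcal/mol. Between the two solvents in the conductor-like model the barrier differs by 0.4 kcal/mol, which counts as about the same. By charge is meant the IAO charge. The labelled atoms are C1 and C7 at the bridgeheads, C9 and O3 of the bridge carbonyl, and C4 and C6 of the ring double bond; at them C1-C9 and C7-C9 break, C1-C6 and C4-C7 rise to double bonds, C6-C4 drops to a single bond and C9-O3 becomes a triple bond. The labelled atoms bear 0.42 e less charge, whatever its sign, at the transition state than at the reactant end of the path. Take the 7,221 steps computed alike whose labelled atoms bear over 0.10 e less charge, signs aside, at the transition state: in every 100 of them acetonitrile in the conductor-like model lowers the barrier in 31, leaves it about the same in 37 and raises it in 32; this step is among the 32 with the higher barrier; in SMD acetonitrile raises this step's barrier.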